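Student: How high is the barrier to closing the ring in this reaction?

Tutor: Let us start from the drawing, because the structures pose the questions: `CC[N:8]=[N+:4]=[N-:6].CCS(=O)(=O)[C:1]#[N:7]>>CCS(=O)(=O)[c:1]1[n:8](CC)[n:4][n:6][n:7]1`.

The step drawn here, read from left to right, is a 1,3-dipolar cycloaddition of an organic azide to a nitrile.

Partner A is `CC[N:8]=[N+:4]=[N-:6]`, which bears N4, N6 and N8, and partner B is `CCS(=O)(=O)[C:1]#[N:7]`, which bears C1 and N7.

Read the atoms off the labels. N8 and N6 are the two ends of the chain N8, N4, N6 in partner A, and C1 and N7 are the two atoms of the triple bond in partner B. Two bonds form: N8-C1 and N6-N7. The ethyl group on N8 and the ethylsulfonyl group on C1 sit right on reacting atoms, and both stay there. The product is a five-membered ring of four nitrogens and one carbon.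

Several things stay open at this point. Does the path run through an intermediate? How far has each new bond come at the transition state? Which partner gives electrons, and what does it cost to bend each partner into shape?

Take the path itself. Along the path the bonds change in one stage. The saddle point, with a single imaginary frequency of 390i cm-1, has N8-C1 at 1.85 Å and N6-N7 at 2.35 Å at the transition state.

Lengths alone leave the extent of bonding open, so we turn to bond orders. Bond orders are Wiberg bond orders in the IAO basis and charges are IAO charges, at B3LYP-D3(BJ)/def2-SVP. For the new bonds, the bond order of N6-N7 at the transition state, 0.24, is smaller than that of N8-C1, 0.45. In the same structure, N8-C1 has covered 34% of the way to its product bond order at the transition state, and N6-N7 has covered 18% of the way to its product bond order. Inside the partners, the transition state has an N4-N6 bond order of 2.22 and a C1-N7 bond order of 2.49.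

Where between reactant and product does this structure lie? The two forming bonds have made 26% of their change in bond order on average, and the transition state is early.

Next, which way do the electrons go? Partner A has given up 0.22 e of charge at the transition state, and partner B has taken up 0.22 e of charge at the transition state. In the orbitals, the gap from the HOMO of partner A to the LUMO of partner B at B3LYP-D3(BJ)/def2-SVP, 5.8 eV, is smaller than the gap from the HOMO of partner B to the LUMO of partner A at B3LYP-D3(BJ)/def2-SVP, 8.4 eV.

Now we can come to the energies. Unless something else is named, an energy here is an electronic energy at PBE0-D3(BJ)/def2-SVP on geometries from B3LYP-D3(BJ)/def2-SVP in the gas phase, and a barrier is counted from the complex of the two partners.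

What does bending each partner cost? Here, the electronic distortion energy of partner B at B3LYP-D3(BJ)/def2-SVP in the gas phase, 7.9 kcal/mol, is smaller than that of partner A, 16.7 kcal/mol. Set against that cost is an electronic interaction energy of -20.2 kcal/mol between the two distorted partners at the transition state at B3LYP-D3(BJ)/def2-SVP in the gas phase.

That brings us back to your question. How high is the climb? The calculation gives a 12.6 kcal/mol barrier in electronic energy above the complex of the two partners at PBE0-D3(BJ)/def2-SVP//B3LYP-D3(BJ)/def2-SVP in the gas phase.

And where does the step end? The closed ring lies at the far end of the path, with a reaction energy of -45.5 kcal/mol in electronic energy between the minima at the two ends of the path at PBE0-D3(BJ)/def2-SVP//B3LYP-D3(BJ)/def2-SVP in the gas phase. On the same geometries the more reliable ωB97M-V/def2-TZVP gives this step a barrier of 18.8 kcal/mol and a reaction energy of -38.1 kcal/mol.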